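Let us read the two molecules before anything else. One is `Clc1cccc([C:9]#[N+:3][O-:1])c1`. Its reacting end is a chain of three atoms: the carbon C9, the nitrogen N3 with a formal positive charge, and the oxygen O1 with a formal negative charge. C9 hangs on a benzene ring, and that ring carries a chlorine atom in the meta position. The other molecule is `C[C:2](F)=[CH2:8]`. What sits on its double bond? C2 bears both a methyl group and a fluorine atom, while C8 is a plain methylene end with nothing but hydrogen on it.

Now look at the product, `C[C@@:2]1(F)[O:1][N:3]=[C:9](c2cccc(Cl)c2)[CH2:8]1`. You find a ring of five atoms, made up of O1, N3, C9, C8 and C2. Two bonds are new. C9-C8 forms between the aryl-bearing carbon and the methylene end. O1-C2 forms between the oxygen and the carbon that holds fluorine and methyl. As drawn, C9-N3 drops to a double bond, and C8-C2 drops to a single bond. C2 becomes a stereocentre with four different neighbours.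

That leaves you with questions which the drawings alone cannot answer. Do the two new bonds change one after the other, and in which order? Where on the path does the transition state lie? How high is the climb, and where does the energy end up?

To follow the path you need two conventions. On the bonds, by bond order is meant the Wiberg bond order in the IAO basis. On the energies, unless something else is named, an energy here is an electronic energy at B3LYP-D3(BJ)/def2-SVP in the gas phase, and a barrier is counted from the complex of the two partners.

Start at the reactant end and look at the two gaps that have to close, carbon to carbon and oxygen to carbon. In the calculation, at 3% of the stretch of the path in which the bonds change the electronic energy at B3LYP-D3(BJ)/def2-SVP in the gas phase is 12.6 kcal/mol above the complex of the two partners, with C9-C8 at 2.53 Å (bond order 0.07), O1-C2 at 2.63 Å (0.05).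

Where is the top? The reacting atoms form a ring of five atoms there, and the transition state comes at 27% of the stretch of the path in which the bonds change. What does that position mean for the bonds? Here judged by how far the bond changes have come, the transition state is early. The height of the top comes out as a barrier of 17.1 kcal/mol in electronic energy above the complex of the two partners at B3LYP-D3(BJ)/def2-SVP in the gas phase. A second energy on the same geometry yields a barrier of 19.4 kcal/mol in electronic energy above the complex of the two partners at ωB97M-V/def2-TZVP//B3LYP-D3(BJ)/def2-SVP in the gas phase.

Next, the question of sequence. Keep your eye on the same two contacts as you move on along the path. Is there a stop on the way, some intermediate in which only one of them is closed? The computed profile says that the path has a single stage. Within it, along the path C9-C8 changes before O1-C2. You can pin this to two marks on the path: C9-C8 is half changed at 40% of the stretch of the path in which the bonds change, and O1-C2 is half changed at 58% of that stretch.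

Finally, go to the product end, where the heterocycle is closed, and look once more at the two new bonds and at the energy: at 100% of the stretch of the path in which the bonds change the electronic energy at B3LYP-D3(BJ)/def2-SVP in the gas phase is 36.0 kcal/mol below the complex of the two partners, with C9-C8 at 1.54 Å (bond order 0.99), O1-C2 at 1.54 Å (0.86).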